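`O=[c:2]1[o:7][c:8](-c2ccccc2Cl)[n:3][s:4]1`

A: Both molecules are drawn with the same five-membered ring: C2, O7, C8, N3 and S4, with a carbonyl oxygen on C2. The one change is the group on C8, which is 2-chlorophenyl in `O=[c:2]1[o:7][c:8](-c2ccccc2Cl)[n:3][s:4]1` and cyclopropyl in `O=c1oc(C2CC2)ns1`.

B: Does that group stand on a reacting atom, or further off?

A: It stands directly on one. C8-O7 breaks and S4-C2 breaks, and carbon dioxide leaves the ring. The varied group stays on C8 in the other product.

B: What would one expect from the structures alone?

A: The forecaster reasoned that C8 would grow electron-deficient as C8-O7 stretched. It reasoned that an aryl ring would delocalize into the forming linear pi system. It expected the ortho chlorine to twist the ring and blunt part of that help. It judged that even a partly twisted aryl ring would be a better pi donor than a saturated group. A cyclopropyl group was thought to donate through its bent bonds, but less effectively than a phenyl ring would. The forecaster concluded that the 2-chlorophenyl member would have the lower barrier and that the ortho twist and the cyclopropyl group's own donation would limit the gap. Unless something else is named, an energy here is an electronic energy at ωB97M-V/def2-TZVP on geometries from B3LYP-D3(BJ)/def2-SVP in the gas phase, and a barrier is counted from the reactant at its lowest located minimum. On the order of the two members, the blind forecast that the 2-chlorophenyl member would have the lower barrier holds: the barrier in electronic energy above the reactant at its lowest located minimum at ωB97M-V/def2-TZVP//B3LYP-D3(BJ)/def2-SVP in the gas phase for the cyclopropyl member, 40.0 kcal/mol, is higher than that for the 2-chlorophenyl member, 38.3 kcal/mol. The blind forecast of 1.5 kcal/mol for the gap by which the 2-chlorophenyl member would lie below the other, both barriers taken in electronic energy above the reactant at its lowest located minimum at ωB97M-V/def2-TZVP//B3LYP-D3(BJ)/def2-SVP in the gas phase, came out 0.2 kcal/mol too small, which counts as a hit.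

B: Put the two barriers side by side for me.

A: Going from the 2-chlorophenyl member to the cyclopropyl member, the barrier in electronic energy above the reactant at its lowest located minimum at ωB97M-V/def2-TZVP//B3LYP-D3(BJ)/def2-SVP in the gas phase of the cyclopropyl member lies 1.7 kcal/mol above that of the 2-chlorophenyl member.

B: Now the transition states. Which bond do we ask about first?

A: Start with C8-O7, the bond on the changed atom, and then go on to S4-C2. Bond orders are Wiberg bond orders in the IAO basis, at B3LYP-D3(BJ)/def2-SVP. The two members are about the same in the C8-O7 distance, the S4-C2 distance, the share of its change in bond order that C8-O7 has made and the share of its change in bond order that S4-C2 has made, all at the transition state.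

B: And within each member, how do the two bonds stand to each other?

A: At the transition state of the 2-chlorophenyl member, C8-O7 is further along than S4-C2, and at the transition state of the cyclopropyl member, C8-O7 is further along than S4-C2.

B: Where on the path does that saddle point sit?

A: The transition state is late in both members.

B: Where does the step end?

A: With carbon dioxide and the second product apart, the reaction energy in electronic energy between the separate, relaxed molecules of the two sides at ωB97M-V/def2-TZVP//B3LYP-D3(BJ)/def2-SVP in the gas phase for the 2-chlorophenyl member, 17.9 kcal/mol, is lower than that for the cyclopropyl member, 22.5 kcal/mol.

B: What do the energies from the geometry method itself give for the barriers?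

A: For that pair, the barrier in electronic energy above the reactant at its lowest located minimum at B3LYP-D3(BJ)/def2-SVP in the gas phase for the cyclopropyl member, 34.1 kcal/mol, is higher than that for the 2-chlorophenyl member, 31.0 kcal/mol.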